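`O=c1o[c:2](-c2ccccc2)[cH:3][cH:5][cH:7]1.C[C:8]#[CH:9]>>C[C:8]1=[CH:9][C@:2]2(c3ccccc3)OC(=O)[C@H:7]1[CH:5]=[CH:3]2`

`O=c1o[c:2](-c2ccccc2)[cH:3][cH:5][cH:7]1.[CH:8]#[CH:9]>>O=C1O[C@@:2]2(c3ccccc3)[CH:3]=[CH:5][C@@H:7]1[CH:8]=[CH:9]2`

The pair shown is made of two reactions of a single class: each time, from left to right as drawn, a Diels-Alder reaction of a 2-pyrone with an alkyne.

The single change between the two structures is one group: a methyl group in the methyl member, a hydrogen atom in the hydrogen member. On the left-hand side of each reaction stand two separate molecules. One, in both members, is the pyrone, whose ring holds the ring oxygen, the carbonyl carbon and the carbons C2, C3, C5 and C7, with a phenyl group on C2. The other is an alkyne with the triple bond C8-C9: propyne in the methyl member, acetylene in the hydrogen member. On the right-hand side stands one molecule, a bicyclic lactone. It has two new bonds, C7-C8 and C2-C9. C2 and C7 are its bridgeheads, joined by three bridges of two atoms each: C3 and C5; C9 and C8; the ring oxygen and the carbonyl carbon. No bond between two atoms is gone. C8-C9 is a double bond on the right-hand side. C5-C3 rises to a double bond. C7-C5 drops to a single bond, and so does C3-C2. The varied group stands on C8 on both sides, directly on an atom whose bonds change; on the right-hand side, C8 is bonded to C7 and C9.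

Only the level changes; the reaction energies stay electronic and in the gas phase; two reaction energies within 1.0 kcal/mol of each other are too close to call; otherwise the more negative one is named as the lower; both reaction energies are defined alike: the difference between the separate, relaxed molecules of the two sides, with the left-hand side subtracted; the same structures, those optimised at B3LYP-D3(BJ)/def2-SVP, are used at both levels. At M06-2X/def2-TZVP, -29.7 kcal/mol is computed as the reaction energy of the methyl member, -31.8 kcal/mol as that of the hydrogen member: a difference of 2.1 kcal/mol, and the hydrogen member lies lower. For the reaction energy at ωB97M-V/def2-TZVP the calculation returns -35.4 kcal/mol for the methyl member and -36.6 kcal/mol for the hydrogen member; the two differ by 1.2 kcal/mol, with the hydrogen member the lower. The difference, the hydrogen member's reaction energy less the methyl member's, is itself a reaction energy: that of a formal exchange, the hydrogen member's reaction run forwards and the methyl member's run backwards. On going from M06-2X/def2-TZVP to ωB97M-V/def2-TZVP the reaction energy of the methyl member shifts by -5.7 kcal/mol, the one of the hydrogen member by -4.8 kcal/mol; with its sign, the difference is -2.1 kcal/mol before and -1.2 kcal/mol after the change, 0.9 kcal/mol apart. From 320 reactions of this class 550 pairs were formed and counted: this change of level shifts a reaction energy by 4.8 kcal/mol and the difference within a pair by 0.5 kcal/mol, median sizes; in eight pairs out of ten the difference changes by at most 0.8 kcal/mol; for the 435 pairs that can be ranked at M06-2X/def2-TZVP, the ranking at ωB97M-V/def2-TZVP is the same in 402, reversed in none and too close to call in 33; the pairs counted for the class include this pair. Given a further pair from this class, the difference at ωB97M-V/def2-TZVP can be put equal to the one at M06-2X/def2-TZVP, a rule that is off by 0.8 kcal/mol or less eight times out of ten; the lower member stays the lower in 402 of 435 pairs that can be ranked; a difference changes by 0.5 kcal/mol in the median, a reaction energy on its own shifts by 4.8 kcal/mol: at least twice as much; the accuracy of either level is not what these counts test. Held against that rule, this pair's difference changes by 0.9 kcal/mol, outside the rule's 0.8 kcal/mol; at M06-2X/def2-TZVP as at ωB97M-V/def2-TZVP, the lower reaction energy belongs to the hydrogen member.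

How often such an estimate holds was counted on some computed cases of the class; for further cases it may hold less often.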